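`C[C:2]#[CH:5].Clc1cccc([S:8][OH:6])c1>>C/[CH:2]=[CH:5]/[S@:8](c1cccc(Cl)c1)=[O:6]`

`C[C:2]#[CH:5].C1CC1[S:8][OH:6]>>C/[CH:2]=[CH:5]/[S@:8](C1CC1)=[O:6]`

The pair shown is made of two reactions of a single class: each time, from left to right as drawn, a syn addition of a sulfenic acid to an alkyne over five centres, giving the vinyl sulfoxide.

Both reactions start from the same alkyne, propyne, with its methyl group on C2 and its end hydrogen on C5. In the 3-chlorophenyl member, the partner on the left-hand side is the sulfenic acid in which S8 carries the 3-chlorophenyl group and the hydroxyl group O6-H6. In the cyclopropyl member, S8 carries the cyclopropyl group and the same hydroxyl group. The right-hand side of each is a single molecule, a vinyl sulfoxide: C2 bears the methyl group and the former H6, C5 bears S8, and O6 is the sulfoxide oxygen on S8. The right-hand side has two bonds that the left-hand side has not, C2-H6 and C5-S8. The bond that is gone is O6-H6. C2-C5 is drawn triple on the left-hand side and double on the right-hand side, and the sulfur-oxygen bond is drawn single on the left and double on the right. The one group changed from member to member is the group on S8. On both sides it is bonded directly to S8, so it sits on an atom whose bonds change. In the 3-chlorophenyl member, the chlorine stands further off, at the meta position of the ring.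

Either member's reaction energy is a difference between the separate, relaxed molecules of the two sides: right-hand side less left-hand side; lower means further towards the negative; at 1.0 kcal/mol or less apart, two reaction energies are too close to call; at neither level is a structure relaxed again: reactants and products stand as optimised at B3LYP-D3(BJ)/def2-SVP; the reaction energies compared are electronic ones, for the gas phase.

Taken at M06-2X/def2-TZVP, the reaction energy is -24.2 kcal/mol in the 3-chlorophenyl member's case and -26.8 kcal/mol in the cyclopropyl member's: the cyclopropyl member is lower in reaction energy by 2.6 kcal/mol.

At ωB97M-V/def2-TZVP the reaction energy of the 3-chlorophenyl member is -27.6 kcal/mol and that of the cyclopropyl member -29.3 kcal/mol; the two differ by 1.7 kcal/mol, with the cyclopropyl member the lower.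

The cyclopropyl member's reaction energy less the 3-chlorophenyl member's equals the energy of an exchange on paper, in which the cyclopropyl member's reaction runs forwards and the 3-chlorophenyl member's backwards.

As the level changes, the 3-chlorophenyl member's reaction energy shifts by -3.4 kcal/mol, the cyclopropyl member's by -2.5 kcal/mol; that takes the difference from -2.6 kcal/mol to -1.7 kcal/mol: a change of 0.9 kcal/mol.

The count for this class covers 279 pairs built from 200 reactions: one reaction energy shifts by 2.9 kcal/mol and a pair's difference by 0.2 kcal/mol (median sizes); in eight pairs out of ten the difference changes by 0.7 kcal/mol at most; ranking is possible at M06-2X/def2-TZVP for 184 pairs: at ωB97M-V/def2-TZVP the ranking comes out the same in 170, opposite in none, too close to call in 14; the pairs counted for the class include this pair.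

If a further pair from the class is to be judged, estimate the difference at ωB97M-V/def2-TZVP by the one at M06-2X/def2-TZVP; eight times out of ten the two lie within 0.7 kcal/mol; the ranking is kept in 170 of 184 ranked pairs; one reaction energy alone shifts by 2.9 kcal/mol in the median, at least double the 0.2 kcal/mol of a difference; the counts compare one setting with the other and give no verdict on either level.

Held against that rule, this pair's difference changes by 0.9 kcal/mol, outside the rule's 0.7 kcal/mol; and the cyclopropyl member keeps the lower reaction energy from M06-2X/def2-TZVP to ωB97M-V/def2-TZVP.

How often such an estimate holds was counted on some computed cases of the class; for further cases it may hold less often.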